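`c1ccc([C:8]#[N+:2][CH2-:7])cc1.Fc1ccc([C:4]#[CH:5])cc1>>Fc1ccc([C:4]2=[CH:5][CH2:7][N:2]=[C:8]2c2ccccc2)cc1`

`c1ccc([C:8]#[N+:2][CH2-:7])cc1.c1ccc([C:4]#[CH:5])nc1>>c1ccc([C:8]2=[N:2][CH2:7][CH:5]=[C:4]2c2ccccn2)cc1`

The pair shown is made of two reactions of a single class: from left to right as drawn, a 1,3-dipolar cycloaddition of a nitrile ylide to an alkyne each time.

The single change between the two structures is the group on C4: a 4-fluorophenyl group in the 4-fluorophenyl member, a 2-pyridyl group in the 2-pyridyl member. On the left-hand side of each reaction stand two molecules. One is the nitrile ylide, the same in both members: its chain runs from C8, which bears a phenyl group, through N2 to the methylene carbon C7, with a formal positive charge on N2 and a formal negative charge on C7. The other is a terminal alkyne, with the changed group on C4 and a hydrogen on C5. On the right-hand side of each reaction stands one molecule, which contains a five-membered ring of four carbons and one nitrogen. The ring runs C4, C5, C7, N2, C8 and closes on C4. Two bonds form in both members: C8-C4 and C7-C5. No pair of bonded atoms on the left-hand side is parted on the right-hand side. C4-C5, a triple bond on the left-hand side, is a double bond on the right-hand side, and the carbon-nitrogen triple bond of the nitrile ylide is likewise drawn double. The formal charges on N2 and C7 are gone. On both sides the changed group sits directly on C4, an atom whose bonds change: on an alkyne carbon on the left-hand side, on a ring carbon on the right-hand side. Within the group, the ring nitrogen of the 2-pyridyl group stands two bonds from C4, and the fluorine of the 4-fluorophenyl group five bonds from C4.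

Lower means further towards the negative; at 1.0 kcal/mol or less apart, two reaction energies are too close to call; what is compared throughout is the electronic reaction energy at B3LYP-D3(BJ)/def2-SVP; the same structures, those optimised in the gas phase, are used in both media; either member's reaction energy is a difference between the separate, relaxed molecules of the two sides: right-hand side less left-hand side.

The 4-fluorophenyl member's reaction energy in the gas phase amounts to -91.0 kcal/mol, the 2-pyridyl member's to -93.2 kcal/mol: the 2-pyridyl member is lower in reaction energy by 2.2 kcal/mol.

The reaction energies in a conductor-like polarizable continuum model of acetonitrile are -90.0 kcal/mol (the 4-fluorophenyl member) and -91.4 kcal/mol (the 2-pyridyl member): the 2-pyridyl member is lower in reaction energy by 1.4 kcal/mol.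

Subtracting the 4-fluorophenyl member's reaction energy from the 2-pyridyl member's gives the energy of a formal exchange: the 2-pyridyl member's reaction forwards, the 4-fluorophenyl member's backwards.

From the gas phase to the conductor-like model of acetonitrile, +1.0 kcal/mol is the shift of the 4-fluorophenyl member's reaction energy and +1.8 kcal/mol that of the 2-pyridyl member's; the difference between the two changes by 0.8 kcal/mol, from -2.2 kcal/mol to -1.4 kcal/mol.

For 175 pairs from 187 reactions of the class, the median shift of a reaction energy is 1.0 kcal/mol in size, the median change of a difference 0.3 kcal/mol; eight in ten differences change by 0.6 kcal/mol or less; for the 99 pairs that can be ranked in the gas phase, the ranking in the conductor-like model of acetonitrile is the same in 87, reversed in none and too close to call in 12; that count includes this pair.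

Given a further pair from this class, carry the difference in the gas phase over unchanged; eight times out of ten the difference in the conductor-like model of acetonitrile lies within 0.6 kcal/mol of that; of the 99 ranked pairs the ranking survives in 87; for a single reaction energy the median shift is 1.0 kcal/mol, two times the difference's 0.3 kcal/mol or more; what is measured is the change of medium, not the error of the continuum model.

This pair's own difference changes by 0.8 kcal/mol between the two settings, outside the rule's 0.6 kcal/mol; the ranking is the same both times: the 2-pyridyl member lies lower in the gas phase and in the conductor-like model of acetonitrile.

How often such an estimate holds was counted on some computed cases of the class; for further cases it may hold less often.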